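`c1cc([C:7](=[O:4])/[CH:2]=[CH:5]\[O:9][SiH3:3])ccn1`

What is the barrier of this step, given that one saddle point can be quoted as several numbers?

O4-Si3 has to form and O9-Si3 has to break in `c1cc([C:7](=[O:4])/[CH:2]=[CH:5]\[O:9][SiH3:3])ccn1>>c1cc(/[C:7]([O:4][SiH3:3])=[CH:2]/[CH:5]=[O:9])ccn1`. As drawn, from left to right, this step is a 1,5-shift of a silyl group between the two oxygens of a silyl enol ether of a 1,3-dicarbonyl compound. The silyl group starts on O9, which is bonded to C5, and ends on O4, which is bonded to C7. C2 stands between C5 and C7, and C7 carries the pyridine ring, which appears on both sides as drawn. The chain between the two oxygens is redrawn as well: O4-C7 drops to a single bond, C5-O9 rises to a double bond, C7-C2 rises to a double bond, and C2-C5 drops to a single bond.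

Three questions are open. How high does the saddle point stand above the reactant? How does that height depend on the kind of energy quoted? From which point on the path is it counted?

The answer needs a convention: energies are given in electronic energy at ωB97M-V/def2-TZVP//B3LYP-D3(BJ)/def2-SVP in the gas phase, unless something else is named, and a barrier is counted from the reactant at its lowest located minimum. The bare number for this step is a barrier in electronic energy above the reactant at its lowest located minimum at ωB97M-V/def2-TZVP//B3LYP-D3(BJ)/def2-SVP in the gas phase that comes to 5.9 kcal/mol.

The next kind of energy takes in the vibrations of the molecule. With zero-point energy included, the step has a barrier in electronic energy with zero-point energy above the reactant at its lowest located minimum at ωB97M-V/def2-TZVP//B3LYP-D3(BJ)/def2-SVP in the gas phase that comes to 5.8 kcal/mol. Going from electronic energy to electronic energy with zero-point energy at B3LYP-D3(BJ)/def2-SVP in the gas phase moves the barrier, counted from the reactant at its lowest located minimum, by 0.1 kcal/mol, which counts as about the same.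

The enthalpy of activation is the difference in enthalpy between the transition state and the reactant at a given temperature. For this step the calculation has a barrier in enthalpy above the reactant at its lowest located minimum at ωB97M-V/def2-TZVP//B3LYP-D3(BJ)/def2-SVP in the gas phase that comes to 5.2 kcal/mol. Going from electronic energy to enthalpy at B3LYP-D3(BJ)/def2-SVP in the gas phase moves the barrier, counted from the reactant at its lowest located minimum, by 0.7 kcal/mol, which counts as about the same.

Free energy comes next, at first with all vibrations treated as harmonic. The step here has a barrier in free energy (harmonic, 1 atm) above the reactant at its lowest located minimum at ωB97M-V/def2-TZVP//B3LYP-D3(BJ)/def2-SVP in the gas phase that comes to 7.1 kcal/mol. Going from electronic energy to free energy (harmonic, 1 atm) at B3LYP-D3(BJ)/def2-SVP in the gas phase raises the barrier, counted from the reactant at its lowest located minimum, by 1.2 kcal/mol.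

The treatment of the low vibrational modes is a separate choice. With these modes handled after Grimme, the step has a barrier in free energy (low modes after Grimme, 1 atm) above the reactant at its lowest located minimum at ωB97M-V/def2-TZVP//B3LYP-D3(BJ)/def2-SVP in the gas phase that comes to 6.5 kcal/mol. Going from electronic energy to free energy (low modes after Grimme, 1 atm) at B3LYP-D3(BJ)/def2-SVP in the gas phase moves the barrier, counted from the reactant at its lowest located minimum, by 0.6 kcal/mol, which counts as about the same.

The standard state is the last choice of this kind. Moving it from a pressure to a concentration gives two values, a barrier in free energy (harmonic, 1 M) above the reactant at its lowest located minimum at ωB97M-V/def2-TZVP//B3LYP-D3(BJ)/def2-SVP in the gas phase that comes to 7.1 kcal/mol and a barrier in free energy (low modes after Grimme, 1 M) above the reactant at its lowest located minimum at ωB97M-V/def2-TZVP//B3LYP-D3(BJ)/def2-SVP in the gas phase that comes to 6.5 kcal/mol.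

That leaves the starting point of the count. The reactant is a single molecule. The minimum at the reactant end of the path is a starting point of its own, and the calculation counts from there a barrier in electronic energy above the minimum at the reactant end of the path at ωB97M-V/def2-TZVP//B3LYP-D3(BJ)/def2-SVP in the gas phase that comes to 5.9 kcal/mol.

Where does the step lead? The path has a reaction energy in electronic energy between the minima at the two ends of the path at B3LYP-D3(BJ)/def2-SVP in the gas phase that comes to 0.7 kcal/mol. The step has a reaction energy in electronic energy between the minima at the two ends of the path at ωB97M-V/def2-TZVP//B3LYP-D3(BJ)/def2-SVP in the gas phase that comes to 1.0 kcal/mol.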